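The question is how `Cc1nncnn1` and `O=[N+]([O-])/C=C/C(F)(F)F` combine to give `C[C@]12N=N[C@H](N=N1)[C@H]([N+](=O)[O-])[C@H]2C(F)(F)F`, and what the path between them looks like.

Start with what the drawings show. The molecule `Cc1nncnn1` is a six-membered ring of four nitrogens and two carbons. Its labelled form is `C[c:7]1[n:1][n:2][cH:11][n:4][n:5]1`. The two ring carbons are C7, which carries a methyl group, and C11, which carries a hydrogen. N1 and N5 are the ring neighbours of C7, and N2 and N4 are the ring neighbours of C11. In the partner, `O=[N+]([O-])/[CH:6]=[CH:3]/C(F)(F)F`, a carbon-carbon double bond joins C6 and C3. C6 carries the nitro group and a hydrogen, and C3 carries the trifluoromethyl group and a hydrogen.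

Now compare the product, `C[C@:7]12[N:1]=[N:2][C@H:11]([N:4]=[N:5]1)[C@H:6]([N+](=O)[O-])[C@H:3]2C(F)(F)F`. C7 is bonded to C3 and C11 is bonded to C6, so two bonds form, C7-C3 and C11-C6. As drawn, no bond breaks and no atom leaves. The remaining changes are changes of bond order. C3-C6 drops to a single bond. N1-N2 rises to a double bond, and so does N5-N4. C7-N1, C7-N5, N2-C11 and N4-C11 each drop to a single bond. C7 and C11 end up linked by three bridges: N1 and N2, N5 and N4, and C3 and C6. The methyl group stays on C7, the nitro group on C6 and the trifluoromethyl group on C3.

This leaves four things open. Does the path pass through an intermediate? How high is the barrier? Where does the transition state lie? Do C7-C3 and C11-C6 change together or one after the other?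

Two conventions apply from here on. Unless something else is named, an energy here is an electronic energy at B3LYP-D3(BJ)/def2-SVP in the gas phase, and a barrier is counted from the complex of the two partners. Throughout, the bond orders are of Wiberg's kind, in the IAO basis.

In the calculation, the path runs in one stage. The atoms to watch along it are the two pairs that become bonded, C7 with C3 and C11 with C6. At 49% of the stretch of the path in which the bonds change the electronic energy at B3LYP-D3(BJ)/def2-SVP in the gas phase is 21.0 kcal/mol above the complex of the two partners, with C7-C3 at 2.24 Å (bond order 0.30), C11-C6 at 2.14 Å (0.33).

The next thing to look at is the top of the path. The climb comes out as a 21.1 kcal/mol barrier in electronic energy above the complex of the two partners at B3LYP-D3(BJ)/def2-SVP in the gas phase, and as a 23.9 kcal/mol barrier in electronic energy above the complex of the two partners at ωB97M-V/def2-TZVP//B3LYP-D3(BJ)/def2-SVP in the gas phase.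

Where is that top? The transition state lies at 53% of the stretch of the path in which the bonds change, and judged by how far the bond changes have come, the transition state is early.

Which of the two new bonds has come further at that point? At the transition state, C11-C6 and C7-C3 are about equally far along. Taking each bond on its own, C11-C6 reaches half of its change at 59% of the stretch of the path in which the bonds change, and C7-C3 reaches half of its change at 61% of that stretch.

What is left to look at is the product end of the stretch, with the same two pairs of atoms in view. At 97% of the stretch of the path in which the bonds change the electronic energy at B3LYP-D3(BJ)/def2-SVP in the gas phase is 5.0 kcal/mol below the complex of the two partners, with C7-C3 at 1.74 Å (bond order 0.85), C11-C6 at 1.62 Å (0.90).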